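I start with the bonds that have to be made and broken. The step as drawn is `CCC(=O)c1ccc[c:3]([C:4](=O)[N:2]=[N+:9]=[N-:7])c1>>CCC(=O)c1ccc[c:3]([N:2]=[C:4]=O)c1.[N:9]#[N:7]`. C3-N2 forms. C3-C4 breaks. N2-N9 breaks. That makes one new bond and two lost ones, and I commit to that count. C4-N2 rises to a double bond. N9-N7 rises to a triple bond, and N9 and N7 leave as a molecule of nitrogen. The ring carbon C3 trades its partner: it lets go of C4 and takes N2. The propanoyl group on the ring carries none of these bonds.

The step drawn here, read from left to right, is a Curtius rearrangement.

Now I fix the structures. The saddle point and the minima on both sides were optimised at B3LYP-D3(BJ)/def2-SVP, and each other level here is a single point on those structures. What is open? How high is the barrier at each level? What reaction energy comes with each? How far does each barrier stand from the value at the level of the geometry?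

The level is B3LYP-D3(BJ)/def2-SVP in the gas phase and the energies are given in electronic energy, unless something else is named; a barrier is counted from the reactant at its lowest located minimum. I begin with the level of the geometry, where the calculation finds a barrier in electronic energy above the reactant at its lowest located minimum at B3LYP-D3(BJ)/def2-SVP in the gas phase that comes to 41.2 kcal/mol. Next I change only the basis set. That single point brings a barrier in electronic energy above the reactant at its lowest located minimum at B3LYP-D3(BJ)/def2-TZVP//B3LYP-D3(BJ)/def2-SVP in the gas phase that comes to 34.4 kcal/mol. Then I change functional and basis set both. Now I write down a barrier in electronic energy above the reactant at its lowest located minimum at M06-2X/6-311+G(d,p)//B3LYP-D3(BJ)/def2-SVP in the gas phase that comes to 34.9 kcal/mol.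

I turn to the two ends of the step, with the products apart. For the level of the geometry I note a reaction energy of -43.8 kcal/mol in electronic energy between the separate, relaxed molecules of the two sides at B3LYP-D3(BJ)/def2-SVP in the gas phase. With the basis set changed I have a reaction energy of -48.5 kcal/mol in electronic energy between the separate, relaxed molecules of the two sides at B3LYP-D3(BJ)/def2-TZVP//B3LYP-D3(BJ)/def2-SVP in the gas phase. With both changed I record a reaction energy of -53.0 kcal/mol in electronic energy between the separate, relaxed molecules of the two sides at M06-2X/6-311+G(d,p)//B3LYP-D3(BJ)/def2-SVP in the gas phase.

Back to the barrier, level by level, in the same order. In electronic energy in the gas phase, the change from B3LYP-D3(BJ)/def2-SVP to B3LYP-D3(BJ)/def2-TZVP//B3LYP-D3(BJ)/def2-SVP lowers the barrier, counted from the reactant at its lowest located minimum, by 6.8 kcal/mol. I take the remaining pair in the same way. In electronic energy in the gas phase, the change from B3LYP-D3(BJ)/def2-SVP to M06-2X/6-311+G(d,p)//B3LYP-D3(BJ)/def2-SVP lowers the barrier, counted from the reactant at its lowest located minimum, by 6.3 kcal/mol.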